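Let us start at the reactant end of the path, with every bond still as drawn. You have `[H]/[O+]=[C-:1]/[C:4]1=[C:9](O)[CH2:5]1`. Look at the ring: C4, C9 and C5 make a three-membered carbon ring. C4 and C9 share the double bond, C9 carries a hydroxyl group, and C5 is the methylene corner. Outside the ring, C4 holds C1, which is drawn with a negative formal charge next to a protonated oxygen drawn with a positive one.

Now look at where you are going: `O[C:1]#[C:4][C:9](O)=[CH2:5]`. What has happened to the ring? It is gone. The chain runs from C1 through C4 and C9 to C5, and C5 is now a terminal methylene end.

Compare the two drawings bond by bond. C5-C4 breaks, and that is the only bond lost outright. C1-C4, drawn single in the reactant, is drawn triple in the product, and the double bond between C1 and its oxygen drops to a single bond. C9-C4 drops to a single bond. C9-C5 rises to a double bond. The reacting atoms at the saddle point form a ring of three atoms, the same C4, C9 and C5 you began with.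

So what is open? How high does the energy go while the ring opens? How long is the breaking bond at the top? Where on the way does the top lie? Does the path pass through any resting place?

You need two conventions to read what comes. On the bonds: the bond orders are of Wiberg's kind, in the IAO basis. On the energies: barriers are counted from the minimum at the reactant end of the path; unless something else is named they are given in electronic energy, in the gas phase, at B3LYP-D3(BJ)/def2-SVP.

Keep your eye on the ring bond between the methylene corner and the carbon that carries the side chain. In the calculation, 1% into the stretch of the path in which the bonds change, the electronic energy at B3LYP-D3(BJ)/def2-SVP in the gas phase stands at 1.0 kcal/mol above the minimum at the reactant end of the path; C5-C4 is 1.57 Å long (bond order 0.84).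

What do you watch next? The same bond, and with it the energy, at the top of the profile. There, 39% into that stretch the energy stands at 5.3 kcal/mol; C5-C4 is 1.83 Å long (bond order 0.58).

Is that point the saddle point itself? Yes: the transition state lies at 39% of the stretch of the path in which the bonds change. And how does that position rate against the progress of the bonds? Judged by how far the bond changes have come, the transition state is early.

When does the breaking bond reach its midpoint? The computed bond orders say that C5-C4 is half changed at 49% of the stretch of the path in which the bonds change.

Is there a stop along the way? The path runs in one stage.

And where does the path stand once the ring is open? At the product end, 100% into the stretch of the path in which the bonds change, the electronic energy at B3LYP-D3(BJ)/def2-SVP in the gas phase stands at 27.6 kcal/mol below the minimum at the reactant end of the path; C5-C4 is 2.25 Å long (bond order 0.05).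

That leaves the height of the climb. The path's own profile has a barrier in electronic energy above the minimum at the reactant end of the path at B3LYP-D3(BJ)/def2-SVP in the gas phase that comes to 5.3 kcal/mol. A single-point energy on the same geometries yields a barrier in electronic energy above the minimum at the reactant end of the path at ωB97M-V/def2-TZVP//B3LYP-D3(BJ)/def2-SVP in the gas phase that comes to 7.3 kcal/mol.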